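The phenyl member is `c1ccc([C@H:7]([CH:3]=[CH2:6])[O:5][C:2]#[N:4])cc1>>c1ccc(/[CH:7]=[CH:3]/[CH2:6][N:4]=[C:2]=[O:5])cc1`, and the methoxymethyl member is `COC[C@H:7]([CH:3]=[CH2:6])[O:5][C:2]#[N:4]>>COC/[CH:7]=[CH:3]/[CH2:6][N:4]=[C:2]=[O:5]`. The pair shown is made of two reactions of a single class: from left to right as drawn, a [3,3]-sigmatropic rearrangement of an allylic cyanate or thiocyanate to an isocyanate or isothiocyanate each time.

Both reactions turn on one chain of six labelled atoms: C6, C3, C7, O5, C2 and N4. On each left-hand side stands an allylic cyanate: C7 carries O5, O5 carries the cyano carbon C2, and C3 links C7 to the terminal methylene carbon C6. On each right-hand side stands an isocyanate, with N4 on C6 and O5 as the terminal atom on C2. The right-hand side has one new single bond, N4-C6, and has lost O5-C7. C2-O5 rises to a double bond, and C7-C3 rises to a double bond, drawn trans. C3-C6 drops to a single bond. N4-C2, a triple bond on the left-hand side, is a double bond on the right-hand side. C7, a stereocentre on the left-hand side, is an alkene carbon on the right-hand side. The one group changed sits on C7, an atom whose bonds change, on both sides of each reaction. In the phenyl member it is the phenyl ring, joined to C7 through a ring carbon. In the methoxymethyl member it is a methylene carbon on C7 bearing a methoxy group, with the ether oxygen one atom removed from C7.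

The reaction energies compared come from the single level B3LYP-D3(BJ)/def2-SVP, for the gas phase; both reaction energies are defined alike: the difference between the reactant and the product, each at its lowest located minimum, with the left-hand side subtracted; the four numbers rest on the structures optimised at B3LYP-D3(BJ)/def2-SVP, on which the harmonic frequencies are computed at the same level; a difference of 1.0 kcal/mol or less is too close to call; above that, the lower reaction energy is the more negative or less positive one; the conditions behind a free energy are an ideal gas at 1 atm for each molecule, and 298.15 K. The phenyl member's reaction energy in electronic energy amounts to -34.7 kcal/mol, the methoxymethyl member's to -30.4 kcal/mol: a difference of 4.3 kcal/mol, and the phenyl member lies lower. In free energy, -34.7 kcal/mol is computed as the reaction energy of the phenyl member, -30.8 kcal/mol as that of the methoxymethyl member: the phenyl member is lower in reaction energy by 3.9 kcal/mol. The difference, the methoxymethyl member's reaction energy less the phenyl member's, is itself a reaction energy: that of a formal exchange, the methoxymethyl member's reaction run forwards and the phenyl member's run backwards. From electronic energy to free energy, 0.0 kcal/mol is the shift of the phenyl member's reaction energy and -0.4 kcal/mol that of the methoxymethyl member's; the difference reads +4.3 kcal/mol in electronic energy and +3.9 kcal/mol in free energy and so changes by 0.4 kcal/mol. In this class, where 205 pairs of 147 reactions are counted, one reaction energy shifts by 0.6 kcal/mol and a pair's difference by 0.7 kcal/mol (median sizes); in eight pairs out of ten the difference changes by 1.3 kcal/mol at most; ranking is possible in electronic energy for 151 pairs: in free energy the ranking comes out the same in 121, opposite in none, too close to call in 30; this pair was itself counted. For one more pair from the class, take the difference in free energy to be its value in electronic energy: within 1.3 kcal/mol of that value eight times out of ten; the lower member stays the lower in 121 of 151 pairs that can be ranked; for a single reaction energy the median shift, 0.6 kcal/mol, is not above the 0.7 kcal/mol by which a difference changes; agreement between the two settings is counted; the accuracy of the harmonic treatment is a separate matter. This pair's own difference changes by 0.4 kcal/mol between the two settings, within the rule's 1.3 kcal/mol; and the phenyl member keeps the lower reaction energy from electronic energy to free energy.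

How often such an estimate holds was counted on some computed cases of the class; for further cases it may hold less often.

With the geometries unchanged, a better level, ωB97M-V/def2-TZVP, gives electronic reaction energies of -28.4 kcal/mol for the phenyl member and -25.9 kcal/mol for the methoxymethyl member.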